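Note to self, start with the bond list for `COC(=O)O[C:9]1=[C:1](C)[C:7](=[O:3])[C:5](=[O:8])[O:2]1>>COC(=O)O[C:9]([C:1](C)=[C:7]=[O:3])=[O:2].[C-:5]#[O+:8]`. O2-C5 and C5-C7 break, and no bond forms between atoms that were apart. O2-C9 rises to a double bond. C7-C1 rises to a double bond. C1-C9 drops to a single bond. C5-O8 goes from the double bond of a ring carbonyl to the triple bond drawn for carbon monoxide, with the minus charge on C5 and the plus charge on O8.

Now the reactant again, atom by atom. The ring has five atoms, four carbons and one oxygen. C5 sits between O2 and C7, so cutting those two ring bonds takes C5 out with O8 and leaves an open chain. That chain runs O2, C9, C1, C7, O3. C9 is now a carbonyl carbon that keeps the carbonate oxygen, C1 keeps its methyl group, and C7 is the middle carbon of the ketene unit, doubly bonded to C1 and to O3. The carbonate group stays as drawn. The step drawn here, read from left to right, is a loss of carbon monoxide from a furan-2,3-dione to an alpha-oxoketene.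

The saddle point and the minima on both sides were optimised at B3LYP-D3(BJ)/def2-SVP in gas phase, and each other level in these notes is a single point on those structures. How high is the barrier at the level of the optimisation? What do the other levels give on the same structures? And what does each level give for the separated products?

The level is B3LYP-D3(BJ)/def2-SVP in the gas phase and the energies are given in electronic energy, unless something else is named; a barrier is counted from the reactant at its lowest located minimum. To begin, the step carries a 21.6 kcal/mol barrier in electronic energy above the reactant at its lowest located minimum at B3LYP-D3(BJ)/def2-SVP in the gas phase. Three other levels come next. The first of them gives the step a 20.3 kcal/mol barrier in electronic energy above the reactant at its lowest located minimum at B3LYP/6-31G(d)//B3LYP-D3(BJ)/def2-SVP in the gas phase. The second gives it a 20.1 kcal/mol barrier in electronic energy above the reactant at its lowest located minimum at B3LYP-D3(BJ)/6-31G(d)//B3LYP-D3(BJ)/def2-SVP in the gas phase. The third gives it a 21.3 kcal/mol barrier in electronic energy above the reactant at its lowest located minimum at ωB97M-V/def2-TZVP//B3LYP-D3(BJ)/def2-SVP in the gas phase.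

Now the far end of the step, with carbon monoxide and the ketene apart. Here the step has a reaction energy in electronic energy between the separate, relaxed molecules of the two sides at B3LYP-D3(BJ)/def2-SVP in the gas phase that comes to 11.3 kcal/mol. The next entry for my notes is a reaction energy in electronic energy between the separate, relaxed molecules of the two sides at B3LYP/6-31G(d)//B3LYP-D3(BJ)/def2-SVP in the gas phase that comes to 8.3 kcal/mol. Then comes a reaction energy in electronic energy between the separate, relaxed molecules of the two sides at B3LYP-D3(BJ)/6-31G(d)//B3LYP-D3(BJ)/def2-SVP in the gas phase that comes to 11.3 kcal/mol. The last entry is a reaction energy in electronic energy between the separate, relaxed molecules of the two sides at ωB97M-V/def2-TZVP//B3LYP-D3(BJ)/def2-SVP in the gas phase that comes to 4.8 kcal/mol.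

Back to the barrier, for the shifts, in the same order of levels. Set against B3LYP-D3(BJ)/def2-SVP, B3LYP/6-31G(d)//B3LYP-D3(BJ)/def2-SVP lowers the barrier, counted from the reactant at its lowest located minimum, by 1.3 kcal/mol, both in electronic energy in the gas phase. Next in line, set against B3LYP-D3(BJ)/def2-SVP, B3LYP-D3(BJ)/6-31G(d)//B3LYP-D3(BJ)/def2-SVP lowers the barrier, counted from the reactant at its lowest located minimum, by 1.5 kcal/mol, both in electronic energy in the gas phase. Finally, set against B3LYP-D3(BJ)/def2-SVP, ωB97M-V/def2-TZVP//B3LYP-D3(BJ)/def2-SVP moves the barrier, counted from the reactant at its lowest located minimum, by 0.3 kcal/mol, which counts as about the same, both in electronic energy in the gas phase.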